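Student: Which groups sit at the reacting atoms of this bicyclic compound, and which bonds change between its labelled atoms?

Tutor: Start from the drawing, where the ester group and the bridge can both be read: `COC(=O)[C:6]1=[CH:2][C@@H:8]2[C@@H](c3ccoc3)C[C@H:4]1[O:9][C:3]2=O>>COC(=O)[C:6]1=[CH:4]C[C@H](c2ccoc2)[CH:8]=[CH:2]1.O=[C:3]=[O:9]`. As drawn, from left to right, this step is a retro-Diels-Alder loss of carbon dioxide from the bicyclic adduct of a 2-pyrone and an alkene.

C6 carries the methyl ester group and is double-bonded to C2, which bears one hydrogen. C2 is joined to C8 and C6 is joined to C4. C8 and C4 are the two bridgehead carbons, and each bears one hydrogen. One bridge between them runs from C8 to the carbonyl carbon C3, from C3 to the ring oxygen O9, and from O9 to C4. The other saturated bridge is a two-carbon chain: the carbon bonded to C8 bears a furan ring, attached through a ring carbon that is not adjacent to the furan oxygen, and the methylene carbon is bonded to C4. The carbon atoms of the alkene bridge and of this chain, with C4 and C8, make up a six-membered ring.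

Two bonds break: C8-C3 and C4-O9. C3 leaves with O9 and its carbonyl oxygen as carbon dioxide, and O9-C3 rises to a double bond. In the six-membered ring, C8-C2 rises to a double bond, C6-C4 rises to a double bond, and C2-C6 drops to a single bond. The ester group on C6 now stands on a conjugated cyclohexadiene.

Every barrier is taken from the reactant at its lowest located minimum; the barriers told here are electronic energies, all at B3LYP-D3(BJ)/def2-SVP; every structure stays as optimised in the gas phase; a solvent model changes the energy alone. For this step the calculation gives a barrier of 32.1 kcal/mol in the gas phase and of 30.8 kcal/mol in a conductor-like polarizable continuum model of acetonitrile: a change of -1.3 kcal/mol. Among the steps counted for the class, 400 in all, the shift of the barrier has -1.8 kcal/mol as its median and -2.4 kcal/mol to -0.8 kcal/mol as the span of eight in ten; this step belongs to those counted and lies within that span. For a further step that belongs to this class, the barrier in the conductor-like model of acetonitrile is estimated as the one in the gas phase less 1.8 kcal/mol, in most cases within 1.0 kcal/mol, the farthest that the span runs from its median; that margin is on the change of medium alone; with 1.0 kcal/mol of margin on 1.8 kcal/mol, eight cases of ten share the sign of the shift, while its size runs from -2.4 kcal/mol to -0.8 kcal/mol. Taking this step as the case, 32.1 kcal/mol less 1.8 kcal/mol is 30.3 kcal/mol; computed in the conductor-like model of acetonitrile, the barrier is 30.8 kcal/mol; the gap, 0.5 kcal/mol, lies inside the margin; had nothing been taken off, 1.3 kcal/mol would lie between the two.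

How often such an estimate holds was counted on some computed cases of the class; for further cases it may hold less often.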